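`C[C@@H:9]1[CH2:7][C:1](CC#N)=[N:8]1>>C/[CH:9]=[N:8]/[C:1](CC#N)=[CH2:7]`

`C[C@@H:9]1[CH2:7][C:1](c2c(F)c(F)c(F)c(F)c2F)=[N:8]1>>C/[CH:9]=[N:8]/[C:1](c1c(F)c(F)c(F)c(F)c1F)=[CH2:7]`

The pair shown is made of two reactions of a single class: from left to right as drawn, a four-electron ring opening of a 1-azetine each time.

One thing differs between the two drawings: the group on C1, cyanomethyl in the cyanomethyl member and pentafluorophenyl in the pentafluorophenyl member.

Left-hand side, in both members: a four-membered ring holding one nitrogen. Its ring atoms, in drawn sequence, are C1, N8, C9 and C7, with C1-N8 as the ring's double bond and a methyl group on C9.

Right-hand side, in both members: an open chain. The methyl-bearing C9 is doubly bonded to N8, N8 is singly bonded to C1, and C1 is doubly bonded to C7, now a terminal methylene carbon.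

Bond changes, left to right: C7-C9 is lost, and the ring is gone with it. C7-C1 rises to a double bond. N8-C9 rises to a double bond. C1-N8 drops to a single bond.

Where the changed group sits: directly on C1 on both sides, so on an atom whose bonds change. In the cyanomethyl member a methylene carbon is bonded to C1, and the cyano group stands on that methylene, one atom removed from C1. In the pentafluorophenyl member a ring carbon is bonded straight to C1, and the five fluorines stand on the five other ring carbons.

Gas phase and electronic energy are common to the four reaction energies; a difference of 1.0 kcal/mol or less is too close to call; above that, the lower reaction energy is the more negative or less positive one; the four numbers rest on the structures optimised at B3LYP-D3(BJ)/def2-SVP; for both members the reaction energy is taken between the reactant and the product, each at its lowest located minimum, right-hand side less left-hand side.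

The cyanomethyl member has a reaction energy of -5.5 kcal/mol at M06-2X/def2-TZVP, the pentafluorophenyl member one of -3.6 kcal/mol: the cyanomethyl member is lower in reaction energy by 1.9 kcal/mol.

The reaction energies at ωB97M-V/def2-TZVP are -3.7 kcal/mol (the cyanomethyl member) and -2.2 kcal/mol (the pentafluorophenyl member); the two differ by 1.5 kcal/mol, with the cyanomethyl member the lower.

The difference, the pentafluorophenyl member's reaction energy less the cyanomethyl member's, is what a formal exchange would cost or give: the pentafluorophenyl member's reaction forwards together with the cyanomethyl member's backwards.

On going from M06-2X/def2-TZVP to ωB97M-V/def2-TZVP the reaction energy of the cyanomethyl member shifts by +1.8 kcal/mol, the one of the pentafluorophenyl member by +1.4 kcal/mol; the difference reads +1.9 kcal/mol at M06-2X/def2-TZVP and +1.5 kcal/mol at ωB97M-V/def2-TZVP and so changes by 0.4 kcal/mol.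

In this class, where 399 pairs of 336 reactions are counted, a reaction energy shifts by 2.1 kcal/mol in the median, a difference by 0.2 kcal/mol (sizes only); eight in ten differences change by 0.6 kcal/mol at most; ranking is possible at M06-2X/def2-TZVP for 296 pairs: at ωB97M-V/def2-TZVP the ranking comes out the same in 273, opposite in none, too close to call in 23; this pair is part of that count.

For one more pair from the class, estimate the difference at ωB97M-V/def2-TZVP by the one at M06-2X/def2-TZVP; eight times out of ten the two lie within 0.6 kcal/mol; the lower member stays the lower in 273 of 296 pairs that can be ranked; for a single reaction energy the median shift is 2.1 kcal/mol, two times the difference's 0.2 kcal/mol or more; what is measured is the change of level, not the error of either level.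

For this pair the rule is off by 0.4 kcal/mol, a miss within the 0.6 kcal/mol that covers eight pairs in ten; at M06-2X/def2-TZVP as at ωB97M-V/def2-TZVP, the lower reaction energy belongs to the cyanomethyl member.

How often such an estimate holds was counted on some computed cases of the class; for further cases it may hold less often.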